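Which bonds between labelled atoms have to be made and broken in `N#C[c:6]1[cH:2][cH:7]o[cH:8]1.c1csc([CH:3]=[O:9])c1>>N#C[C:6]1=[CH:2][C@H:7]2O[C@@H:8]1[O:9][C@@H:3]2c1cccs1`?

As drawn, from left to right, this step is a hetero-Diels-Alder reaction of a diene with a heterodienophile.

C7-C3 forms and C8-O9 forms. These are the two new bonds, and each joins a carbon of the furan ring to one end of the aldehyde's carbon-oxygen double bond. The drawing has no pair of bonded atoms come apart. C7-C2 drops to a single bond, C6-C8 drops to a single bond, C3-O9 drops to a single bond, and C2-C6 rises to a double bond.

What are the two molecules on the left? The diene is a furan, a five-membered ring with one oxygen, and its reacting ends, C7 and C8, are the two carbons bonded to that oxygen. The heterodienophile is the aldehyde of thiophene, with C3 as its formyl carbon and O9 as its oxygen.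

What sits at the reacting atoms? The cyano group stands on C6, one bond from C8 and two bonds from C7. C7 and C8 each carry one hydrogen. C3 carries one hydrogen and the thiophene ring, attached through the ring carbon next to sulfur.

What stands on the right? The product is a single bicyclic molecule. C7 and C8 are its bridgeheads, joined by the furan oxygen, by C2 and C6, and by C3 and O9. C7, C8 and C3 are drawn as stereocentres.

Both reaction energies are taken between the separate, relaxed molecules of the two sides, the reactant side's energy being taken off the product side's; the level is B3LYP-D3(BJ)/def2-SVP in the gas phase, for geometries and harmonic frequencies too; the class is one in which two molecules become one; 298.15 K, every species an ideal gas at 1 atm. This step has an electronic reaction energy of 11.0 kcal/mol; in free energy it stands at 27.6 kcal/mol: a correction of +16.6 kcal/mol. The entropy term alone comes to +14.2 kcal/mol: the product is one molecule where two moved and turned freely, and that motion is now vibration; beside the entropy term stands +2.4 kcal/mol of zero-point energy and thermal enthalpy. Over 22,021 computed steps of every class in which two molecules become one (up to 28 non-hydrogen atoms), the corrections have their median at +18.1 kcal/mol; +16.1 kcal/mol to +19.7 kcal/mol holds four in five; where no class is known, add 18.1 kcal/mol to the electronic reaction energy and keep a margin of 2.0 kcal/mol. The margin is too narrow for some kinds of joining, though, whose correction is only about 15 kcal/mol. Counting this class alone, 648 steps give a median correction of +18.7 kcal/mol, four in five between +17.1 kcal/mol and +19.4 kcal/mol; this step's own correction lies under that range. With the class known, add 18.7 kcal/mol to a further step's electronic reaction energy to get the one in free energy, with a margin of 1.6 kcal/mol, that range's farthest reach from its median; the two margins come from how far the corrections scatter; the error of the level itself is in neither. For this step the count of molecules alone leads to 29.1 kcal/mol, the calculation to 27.6 kcal/mol: a gap of 1.5 kcal/mol, inside the count's margin of 2.0 kcal/mol. With the class known, 11.0 kcal/mol plus 18.7 kcal/mol comes to 29.7 kcal/mol, which leaves 2.1 kcal/mol to the computed 27.6 kcal/mol, outside the class's margin of 1.6 kcal/mol; here the coarser rule comes nearer.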